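`C[C@H:4]1[CH:2]=[C:7](c2ncco2)[CH2:9][C:6](=O)[O:5]1`

Which of the bonds C9-C6, C4-O5, C9-C7, C2-C4, O5-C6 and C7-C2 have to be made or broken in `C[C@H:4]1[CH:2]=[C:7](c2ncco2)[CH2:9][C:6](=O)[O:5]1>>C/[CH:4]=[CH:2]/[C:7](c1ncco1)=[CH2:9].O=[C:6]=[O:5]`? The step drawn here, read from left to right, is a retro-hetero-Diels-Alder loss of carbon dioxide from a 3,6-dihydro-2-pyranone to a diene.

What does the reactant hold at these atoms? It is a six-membered cyclic ester, and its ring runs C4, C2, C7, C9, C6, O5 and back to C4. C4 is the stereocentre and bears a methyl group and a hydrogen. C2 bears a hydrogen and has its double bond to C7. C7 bears the oxazole ring, attached through the oxazole carbon that stands between the ring nitrogen and the ring oxygen. C9 is a methylene group between C7 and C6. C6 is the carbonyl carbon, bonded to its exocyclic oxygen and to O5, and O5 links C6 to C4.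

Which bonds are lost outright? Two bonds break, C9-C6 and C4-O5. Both lie in the six-membered ring, so the ring is cut in two places. No bond forms between atoms that were apart in the reactant.

Which of the remaining bonds change their order? C9-C7 rises to a double bond. C2-C4 rises to a double bond. O5-C6 rises to a double bond. C7-C2 drops to a single bond.

What comes out? One molecule gives two. C6 now bears two double-bonded oxygens in carbon dioxide. The other product is an open-chain diene with a methylene end at C9, and its C2-C4 double bond is drawn trans.

Both barriers are electronic energies in the gas phase, counted from the reactant at its lowest located minimum, on geometries from B3LYP-D3(BJ)/def2-SVP. At B3LYP-D3(BJ)/def2-SVP this step's barrier is 34.8 kcal/mol, at B3LYP-D3(BJ)/def2-TZVP 31.8 kcal/mol: a move by -3.0 kcal/mol. Its class, 476 steps computed alike, has a median of -2.9 kcal/mol for that change, with eight of ten from -3.5 kcal/mol to -2.3 kcal/mol: this step lies inside that span. What to allow for on a next step of this class computed alike: 0.6 kcal/mol around the barrier at B3LYP-D3(BJ)/def2-SVP with the class's median added, as in eight of ten or more of these steps. Tried on this step: 31.9 kcal/mol expected, 31.8 kcal/mol found at B3LYP-D3(BJ)/def2-TZVP: off by 0.1 kcal/mol, inside the allowance. B3LYP-D3(BJ)/def2-TZVP puts this step's barrier too low: on the same geometries ωB97M-V/def2-TZVP gives 41.6 kcal/mol.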